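A: The forecaster saw the drawn structures, the bonds that change, the level and the medium. It saw no number from the calculation. The step as drawn is `CO[C:5](=O)[CH-:1][N+:6](C)(C)[CH2:9][C:3](F)=[CH2:4]>>CO[C:5](=O)[C@H:1]([CH2:4][C:3](F)=[CH2:9])[N:6](C)C`.

B: What can anyone read off that drawing?

A: C1 carries the formal negative charge and is bonded to the ester carbon C5. C1 is also bonded to N6, which carries the formal positive charge and two methyl groups. N6 holds C9 as well, and C9 is joined to C3. C3 bears the fluorine and the double bond to C4.

B: Which bonds have to change?

A: C4-C1 forms and C9-N6 breaks. C4-C3 drops to a single bond, and C3-C9 rises to a double bond.

A: The step drawn here, read from left to right, is a [2,3]-sigmatropic rearrangement of an allylic sulfonium or ammonium ylide.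

B: What did the forecaster make of the barrier?

A: The forecaster reasoned that the ester group would delocalize the negative charge on C1. That should make the ylide a poorer nucleophile and push the barrier up. It guessed one figure for the barrier in free energy.

B: And the look of the transition state?

A: The forecaster argued that the step should be strongly downhill. It reasoned that the separated charges would be discharged. It expected an early transition state from that. Such a structure should leave C9-N6 only moderately stretched and C4-C1 still long. It guessed one figure for each of these two distances.

B: Then to the calculation. How high is the climb?

A: What follows is free energy (harmonic, 1 M) at ωB97X-D/def2-TZVP on geometries from B3LYP-D3(BJ)/def2-SVP in the gas phase wherever nothing else is named, with each barrier counted from the minimum at the reactant end of the path. For this ylide the calculation gives a barrier of 8.2 kcal/mol in free energy (harmonic, 1 M) above the minimum at the reactant end of the path at ωB97X-D/def2-TZVP//B3LYP-D3(BJ)/def2-SVP in the gas phase. The blind forecast of 16.0 kcal/mol for the barrier in free energy (harmonic, 1 M) above the minimum at the reactant end of the path at ωB97X-D/def2-TZVP//B3LYP-D3(BJ)/def2-SVP in the gas phase lies 7.8 kcal/mol over the calculated value.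

B: And the whole step, from end to end?

A: Next comes a reaction energy of -42.3 kcal/mol in free energy (harmonic, 1 M) between the minima at the two ends of the path at ωB97X-D/def2-TZVP//B3LYP-D3(BJ)/def2-SVP in the gas phase.

B: Now the geometry. Where does the breaking bond stand at the saddle point?

A: The path takes this bond from a C9-N6 distance of 1.54 Å at the reactant end of the path to a C9-N6 distance of 1.88 Å at the transition state. The forecast of 2.05 Å for C9-N6 is 0.17 Å longer than the calculated value.

B: What about the new bond?

A: For the new bond the optimised structures have a C4-C1 distance of 3.05 Å, set against a C4-C1 distance of 1.56 Å at the product end of the path. The blind forecast of 2.35 Å for C4-C1 at the transition state is 0.70 Å shorter than the calculated value.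

B: How does the path look in its bonding?

A: The path runs in one stage. Bond orders are Wiberg bond orders in the IAO basis and charges are IAO charges, at B3LYP-D3(BJ)/def2-SVP. The two bonds drawn as changing stand as C9-N6 with a bond order of 0.56 at the transition state and C4-C1 with a bond order of 0.08. In the allyl part the computed structure shows C3-C9 with a bond order of 1.17 and C4-C3 with a bond order of 1.73. The ester side has C1-C5 with a bond order of 1.22.

B: How far have the forming and breaking bonds come?

A: C9-N6 has covered 37% of the way to its product bond order, and C4-C1 has covered 8% of the way to its product bond order. C9-N6 is further along than C4-C1 at the transition state, with a synchronicity of 0.35 at the transition state. The two forming and breaking bonds have made 23% of their change in bond order on average at the transition state. Turning to where the saddle point lies on the path, the blind forecast that the transition state would be early holds: the saddle point is early.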